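On seeing `c1c(n(C2CC2)[cH:8][c:9](c1=O)[O:3][CH2:7][CH:4]=[CH2:5])CN(C)CCCNc1ccnc2cc(Cl)ccc12>>[O:3]=[C:9]1[C@H:8]([CH2:5][CH:4]=[CH2:7])N(C2CC2)C(=CC1=O)CN(C)CCCNc1c2ccc(cc2ncc1)Cl` the forecaster thought of a shift of the allyl group across the ring. As drawn, the step is a Claisen shift of an allyl aryl ether.

In the reactant O3 links ring carbon C9 to the allyl carbon C7, and C8 is the ring carbon between C9 and the ring nitrogen. C4 and C5 carry the double bond of the allyl group. As drawn, C5-C8 forms and C7-O3 breaks. Meanwhile C9-C8 drops to a single bond, O3-C9 rises to a double bond, C4-C7 becomes double and C5-C4 becomes single. In the product C9 is a ketone carbon next to the ring's other carbonyl group, and C8 bears the allyl group.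

The forecaster expected the ring to give up part of its aromatic character at the saddle point, and that cost should weigh on the barrier. It reasoned that the pyridone ring is less aromatic than benzene. It also reasoned, mistakenly, that the ring nitrogen makes C8 an electron-rich, enamine-like carbon that should attack the allyl terminus more readily; enamine-type donation from that nitrogen enriches C9, not C8. The neighbouring carbonyl group was thought to help the oxygen leave as an enolate-like unit. In the forecaster's view, these effects should lower the barrier somewhat.

For the geometry the forecaster pictured a dissociative transition state. C7-O3 should break ahead of C5-C8 forming. The forecaster reasoned that the electron-rich ring and the polarised oxygen favour an allyl-fragment-like structure, so C5-C8 should stay long and form late.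

A neural network potential named OrbMol v2 gave the energies and structures. As a convention, the zero is the minimum on the reactant side, with gas-phase electronic energy. The computation gives a barrier that comes to 34.6 kcal/mol. The blind guess of 33.0 kcal/mol for the barrier proved 1.6 kcal/mol too low. The overall step comes with a reaction energy of 0.9 kcal/mol between the path's two minima. One initial conformer underlies the barrier.

Next come the bonds themselves. GFN2-xTB provided the Wiberg bond orders. The two bonds drawn as breaking and forming appear as C7-O3 with a bond order of 0.36 at the saddle point and C5-C8 with a bond order of 0.35. Around C9 the computation shows C9-C8 with a bond order of 1.27 and O3-C9 with a bond order of 1.45. The allyl unit contributes C4-C7 with a bond order of 1.44 and C5-C4 with a bond order of 1.48.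

The geometry of the breaking bond gives C7-O3 at 1.44 Å at the start of the path and C7-O3 measuring 1.99 Å in the transition structure. The forecast of 2.05 Å for C7-O3 proved 0.06 Å too long. The forming bond gives C5-C8 measuring 1.54 Å at the end of the path and C5-C8 measuring 2.16 Å in the transition structure. The guess of 2.35 Å for C5-C8 was 0.19 Å too long. The potential aims to copy ωB97M-V in def2-TZVPD. The energy of the saddle point was lowered by three tenths of a kcal/mol, a correction fitted to DFT on steps of this kind.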